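The bonds to be made in `C=CC[N+:9](=[CH2:7])[O-:2].O=C1OC[CH:4]=[CH:8]1>>C=CC[N:9]1[CH2:7][C@H:8]2C(=O)OC[C@H:4]2[O:2]1` are C7-C8 and O2-C4. As drawn, from left to right, this step is a 1,3-dipolar cycloaddition of a nitrone to an alkene. The nitrone on the left, `C=CC[N+:9](=[CH2:7])[O-:2]`, has a positive formal charge on N9 and a negative one on O2. N9 is double-bonded to C7 and also carries an allyl group. C7 is a methylene end with two hydrogens. The alkene, `O=C1[CH:8]=[CH:4]CO1`, is a lactone with a ring of five atoms, and its double bond joins C4 to C8. C8 carries one hydrogen and is bonded to the carbonyl carbon of the lactone. C4 carries one hydrogen and is bonded to the ring methylene, which leads on to the ring oxygen. On the right stands one molecule, `C=CC[N:9]1[CH2:7][C@H:8]2C(=O)OC[C@H:4]2[O:2]1`, with both formal charges gone. No pair of atoms bonded on the left comes apart on the right. C7-N9 drops to a single bond, and C8-C4 drops to a single bond. The new bonds close a new ring of five atoms, made up of N9, C7, C8, C4 and O2, and this ring shares C8-C4 with the lactone. C8 and C4 are drawn as stereocentres, each with its hydrogen. By reaction energy is meant the difference between the separate, relaxed molecules of the two sides; the energies are electronic, in the gas phase; both levels are run on one set of geometries, from B3LYP-D3(BJ)/def2-SVP. This step's reaction energy is -31.5 kcal/mol at B3LYP-D3(BJ)/def2-SVP and -35.0 kcal/mol at ωB97M-V/def2-TZVP; that is a shift of -3.5 kcal/mol. Within the class, over 482 counted steps, the shift has a median of -3.8 kcal/mol, eight of ten from -6.0 kcal/mol to -2.4 kcal/mol; this step is among those counted and lies inside that span. For a further step of this class, the estimate of the reaction energy at ωB97M-V/def2-TZVP is the value at B3LYP-D3(BJ)/def2-SVP less 3.8 kcal/mol, usually to within 2.2 kcal/mol, as far as that span reaches from the median; the margin tells how well the one level can stand in for the other in this class, not how accurate either is. Applied to this step, the rule turns -31.5 kcal/mol into -35.3 kcal/mol (less 3.8 kcal/mol), against -35.0 kcal/mol at ωB97M-V/def2-TZVP; the two values lie 0.3 kcal/mol apart, inside the margin.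

How often such an estimate holds was counted on some computed cases of the class; for further cases it may hold less often.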